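Could you take me through what happens in this step, `N#C[C:7]1=[CH:3][CH:8]=[CH:6]C1.N#C[C:1]#[C:2]C#N>>N#C[C@@:7]12C[C@@H:6]([CH:8]=[CH:3]1)[C:2](C#N)=[C:1]2C#N`, and how far its barrier is corrected?

Gladly, and we start with what the drawing shows at the reacting atoms. The molecule on the left, `N#C[C:7]1=[CH:3][CH:8]=[CH:6]C1`, is a five-membered carbon ring with two double bonds, C7-C3 and C8-C6, joined through the single bond C3-C8. The fifth ring atom is an unlabelled methylene carbon, which links C6 to C7. C7 carries a cyano group, while C3, C8 and C6 each carry one hydrogen. The two ends of the diene are C7, with its cyano group, and C6, with its hydrogen. The second molecule, `N#C[C:1]#[C:2]C#N`, is a straight chain of four carbons capped by two nitrogens. Its inner atoms C1 and C2 share a triple bond, and each of them carries one cyano group as its only substituent.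

The step drawn here, read from left to right, is a Diels-Alder reaction with an alkyne as the dienophile.

Two new single bonds form, and each joins an end of the diene to a carbon of the alkyne: C7-C1 forms, and C6-C2 forms. Inside the old ring, C7-C3 drops to a single bond, C8-C6 drops to a single bond, and C3-C8 rises to a double bond. In the alkyne, the triple bond C1-C2 becomes a double bond. Every hydrogen and every cyano group stays on the atom that carried it. What is new in the product is a six-membered ring through C7, C1, C2, C6, C8 and C3, bridged between C7 and C6 by the methylene carbon, and C7 is now bonded to four carbons, one of them its cyano carbon.

Both barriers count from the separated molecules, at B3LYP-D3(BJ)/def2-SVP in the gas phase, with geometries and harmonic frequencies of that level; in this class two molecules meet at the saddle point. Zero-point energy is what a molecule's vibrations keep at absolute zero; a barrier takes in its change from starting point to saddle point. The barrier goes from 12.3 kcal/mol in electronic energy to 13.3 kcal/mol with zero-point energy: by +1.0 kcal/mol. 78 reactions of the class are counted: their median correction is +1.0 kcal/mol, and four of five run from +0.6 kcal/mol to +1.2 kcal/mol. What to try on a further reaction of the class: add 1.0 kcal/mol, allow a margin of 0.4 kcal/mol; at least four cases in five stayed inside that. Here: 12.3 kcal/mol plus 1.0 kcal/mol makes 13.3 kcal/mol, against 13.3 kcal/mol computed: 0.0 kcal/mol apart, inside the margin.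

How often such an estimate holds was counted on some computed cases of the class; for further cases it may hold less often.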